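`C[C:8](C)=[N:6]O[C:7](O)=[O:1]`

Two methyl groups sit on C8, which is double-bonded to N6, and a hydroxyl group sits on C7, which is double-bonded to O1, in the reaction `C[C:8](C)=[N:6]O[C:7](O)=[O:1]>>C[C:8]1(C)[O:1][C:7]2(O)O[N:6]21`. The steps classed with this one are steps that start from one molecule, taken from two public data sets and computed anew; they share one pattern of bonds with it: a carbon-nitrogen bond forms, a carbon-oxygen bond forms, a carbon-nitrogen double bond becomes a single bond and a carbon-oxygen double bond becomes a single bond. Membership goes by the changing bonds and by which of them share an atom, not by what else the molecule bears; the largest member has 8 non-hydrogen atoms. The reactant is one open chain with no ring, and an unlabelled oxygen bridges N6 and C7. The two reacting double bonds stand on either side of that bridge. N6 bears no hydrogen: its neighbours are C8 and the bridging oxygen. C7 has three oxygens around it: O1, the hydroxyl oxygen and the bridging oxygen. Two bonds form: C7-N6 closes across the bridge, and C8-O1 is a new bond that joins the two far ends of the chain. C7-O1 drops to a single bond, and C8-N6 drops to a single bond. The product has two rings that share the new C7-N6 bond: a three-membered ring of C7, N6 and the bridging oxygen, and a four-membered ring of C7, N6, C8 and O1. C7 now bears four single bonds, three to oxygen and one to N6; N6 bears three single bonds; C8 is bonded to O1 and N6 beside its methyl groups. Barriers from the minimum at the reactant end of the path, in electronic energy, in the gas phase, on geometries optimised at B3LYP-D3(BJ)/def2-SVP. This step's barrier reads 62.7 kcal/mol at B3LYP-D3(BJ)/def2-SVP and 57.7 kcal/mol at ωB97M-V/def2-TZVP, a move by -5.0 kcal/mol. For that change the class's median is -4.5 kcal/mol over 36 steps computed alike; eight of ten lie between -8.3 kcal/mol and -3.0 kcal/mol; this step lies inside that span. What carries over to a next step computed alike is the barrier at B3LYP-D3(BJ)/def2-SVP plus the class's median, with an allowance of 3.8 kcal/mol, as an estimate of the barrier at ωB97M-V/def2-TZVP: of the steps counted, eight of ten or more bear that out. If nothing is added, this step's barrier at B3LYP-D3(BJ)/def2-SVP is 5.0 kcal/mol off the one at ωB97M-V/def2-TZVP; the sum with the median, 58.2 kcal/mol, is 0.5 kcal/mol off, within the allowance. This step belongs to the 36 steps counted.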